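Start with what is drawn, and read the groups off the reacting atoms in `C[C:4](=[C:5]=O)[CH2:9]N>>C[CH:4]1[C:5](=O)[CH:9]1N`: a methyl group on C4, an oxygen on C5, an amino group on C9. A carbon-carbon bond forms, a carbon-hydrogen bond forms, a carbon-hydrogen bond breaks and a carbon-carbon double bond becomes a single bond: this pattern the step shares with the other members of its class, steps that start from one molecule, all from a public data set, all recomputed at one level. In the steps of one class the same bonds change and the same ones share an atom; the members have at most 9 non-hydrogen atoms.

What are you looking at on the left? A ketene, with C4 doubly bonded to C5 and C5 doubly bonded to its oxygen. C4 also holds C9 by a single bond, and C9 is a methylene carbon, one of whose two hydrogens is H9. Where does H9 go? The C9-H9 bond breaks and the new C4-H9 bond forms, across the neighbouring pair of carbons. And what becomes of the ketene carbon C5? It receives a new bond, C9-C5, and C4-C5 drops to a single bond. Which atoms are involved at the saddle point? There C4, C5, C9 and H9, the reacting atoms, form a ring of four atoms.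

What do you have on the right? A cyclopropanone: a new three-membered ring of C4, C5 and C9, with C5 as the carbonyl carbon of the ring, H9 and the methyl group on C4, and the amino group and the remaining hydrogen on C9.

The two barriers told here count from the minimum at the reactant end of the path; in this class one molecule passes through the saddle point; all at B3LYP-D3(BJ)/def2-SVP in the gas phase, the geometries and harmonic frequencies too. To the electronic barrier is added the change in zero-point energy, the energy that a molecule's vibrations keep even at absolute zero. -3.2 kcal/mol: that is the correction of this step, whose barrier is 67.0 kcal/mol in electronic energy and 63.8 kcal/mol with zero-point energy. 53 steps counted for the class: a median correction of -3.5 kcal/mol, four in five between -4.1 kcal/mol and -2.7 kcal/mol; this step's correction lies inside that range. To estimate a further step of this class, take 3.5 kcal/mol off its electronic barrier and expect to be within 0.8 kcal/mol, as for at least four in five counted steps. For this step the median correction gives 63.5 kcal/mol, the computed barrier 63.8 kcal/mol: a gap of 0.3 kcal/mol, inside the margin.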